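How high is the barrier when the fluorophenyl group moves from boron onto palladium in this coupling? Here is the step, and the question for the bench is what that handover costs. `[Pd+:4](<-[P:6](C(C)(C)C)(C(C)(C)C)C(C)(C)C)(<-[OH:3][B-:2](O)([c:5]1ccc(F)cc1)O)[c:1]1sc(/C=C2\C(N=C(Nc3noc(c3)C(C)(C)C)S2)=O)cc1>>[Pd:4](<-[OH:3][B:2](O)O)([c:5]1ccc(cc1)F)(<-[P:6](C(C)(C)C)(C(C)(C)C)C(C)(C)C)[c:1]1sc(/C=C2/SC(=NC2=O)Nc2cc(C(C)(C)C)on2)cc1` The step is a transmetalation from boron to palladium. At the start Pd4 holds the thiophene carbon C1, the phosphorus P6 and the hydroxyl oxygen O3 of the borate. P6 belongs to tri-tert-butylphosphine. B2 carries O3, other hydroxyl groups and C5 of the fluorophenyl ring, with the fluorine para to C5. At the start C5 is bound to B2 and already reaches the fourth site on Pd4. The thiophene ends in a thiazolone with an exocyclic alkene and an amino link to a tert-butyl isoxazole. In the end drawing, the fluorophenyl ring sits on Pd4 along with C1 and P6, and O3 still links Pd4 to B2, now a neutral boron with its hydroxyl groups. Both energies and geometries were computed with the neural network potential OrbMol v2.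

The forecaster saw only the drawing and began with palladium, a cationic, T-shaped centre holding C1, P6 and the borate through O3. It judged that C5 already leaned into the vacant site opposite P6, which left the ring of palladium, oxygen, boron and carbon pre-formed and called for little reorganisation. It therefore looked for a low barrier, paid mostly in stretching C5-B2 while the aryl ring tilted and its ipso carbon bent towards Pd4. The fluorine para to C5 seemed to take a little from the aryl group's nucleophilicity, but the cationic metal and the electron-rich borate were thought to make up for that. The saddle point was placed early to central, with boron then going trigonal and neutral and staying loosely held through O3. For the overall step it weighed a full metal-aryl bond and the end of the charge separation, strongly favourable in the gas phase, against both carbons sitting on palladium, O3 weakly held opposite the strongly donating C1, and the aryl group opposite the phosphine. The net came out clearly downhill.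

The zero is the starting minimum, with gas-phase electronic energy. The path from start to saddle point crosses a 9.1 kcal/mol barrier. The path started from one initial conformer. On the barrier the forecaster named 9.0 kcal/mol, which is 0.1 kcal/mol too low. The second minimum sits 8.9 kcal/mol below the first. The profile also holds a return barrier of 18.0 kcal/mol. For the end minus the start the forecast stood at -16.0 kcal/mol, 7.1 kcal/mol too low. The potential approximates ωB97M-V with def2-TZVPD.

Now for the atoms around the metal. The bond Pd4-C5 is completed, and C5-B2 is lost. At the start Pd4-C5 is 2.33 Å, at the transition state 2.12 Å, at the end 2.02 Å. On the forming bond at the transition state the forecaster said 2.20 Å, which is 0.08 Å too long. C5-B2 moves from 1.65 Å at the start to 1.99 Å at the saddle. The forecast of 1.90 Å for the breaking bond at the saddle point was 0.09 Å too short. At the saddle point the four atoms on Pd4 pair off, C5 across from P6 and O3 across from C1. B2-O3 moves from 1.56 Å at the start to 1.48 Å at the transition state and to 1.40 Å at the end. At the start Pd4-O3 is 2.14 Å, at the transition state 2.17 Å. Pd4-C1 goes from 1.96 Å through 1.96 Å in the transition state to 1.97 Å. At the saddle point Pd4-P6 stands at 2.40 Å; it is 2.33 Å at the start and 2.51 Å at the end. This is one step of the cycle, from a complex taken as formed.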